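`N#CC[N:6]=[N+:4]=[N-:7].CN(C)C(=O)[CH:5]=[CH2:3]`

Start with what sits on the reacting atoms. The azide has three nitrogens in a row: N6, N4 in the middle with the formal positive charge, and N7 at the end with the formal negative charge. N6 carries a methylene group that bears a cyano group. The alkene has C5, which carries the dimethylamide carbonyl, and C3, an unsubstituted methylene end. To fix the names: partner A is `N#CC[N:6]=[N+:4]=[N-:7]`, which bears N4, N6 and N7, and partner B is `[CH2:3]=[CH:5]C(=O)N(C)C`, which bears C3 and C5.

In the product N6 is joined to C5 and N7 to C3, so a five-membered ring closes. That means N6-C5 forms and N7-C3 forms. C5-C3 and N6-N4 each drop to a single bond. The nitrogen bearing the cyanomethyl group ends up next to the carbon bearing the amide. The full labelled equation, for later: `N#CC[N:6]=[N+:4]=[N-:7].CN(C)C(=O)[CH:5]=[CH2:3]>>CN(C)C(=O)[C@@H:5]1[N:6](CC#N)[N:4]=[N:7][CH2:3]1`.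

Questions to carry into the saddle point. How long are the two new bonds there? Do all the bond changes happen in one go or in separate stages? Where between reactants and product does the saddle point lie? What does it cost to bend each partner?

The reacting atoms form a ring of five atoms at the transition state, with the amide carbonyl s-cis to the C5-C3 double bond. For the geometry, N6-C5 at the transition state, 2.20 Å, is longer than N7-C3, 2.04 Å. For reference, the finished ring has N6-C5 at 1.48 Å at the product end of the path and N7-C3 at 1.48 Å.

A note on definitions: the bond orders are of Wiberg's kind, in the IAO basis and the charges are IAO charges, at B3LYP-D3(BJ)/def2-SVP. On that scale on average the two forming bonds stand at 37% of their change in bond order at the transition state. As for position, this is an early transition state. On the question of stages, along the path the bonds change in one stage, and the optimised structure comes with a synchronicity of 0.87 at the transition state.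

Now the energies, with the convention stated once: the level is ωB97M-V/def2-TZVP//B3LYP-D3(BJ)/def2-SVP in the gas phase and the energies are given in electronic energy, unless something else is named; a barrier is counted from the separated molecules. On the cost of bending, the electronic distortion energy of partner A at B3LYP-D3(BJ)/def2-SVP in the gas phase, 24.1 kcal/mol, is larger than that of partner B, 7.1 kcal/mol. Set against that cost is an electronic interaction energy of -25.6 kcal/mol between the two distorted partners at the transition state at B3LYP-D3(BJ)/def2-SVP in the gas phase.

How high is the climb, then? The calculation finds a 12.3 kcal/mol barrier in electronic energy above the separated molecules at ωB97M-V/def2-TZVP//B3LYP-D3(BJ)/def2-SVP in the gas phase. Where does the step end? The ring closure comes out with a -34.0 kcal/mol reaction energy in electronic energy between the separate, relaxed molecules of the two sides at ωB97M-V/def2-TZVP//B3LYP-D3(BJ)/def2-SVP in the gas phase.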